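`C/[N:9]=[N+:2](\C)[N-:8]C(=O)C(F)(F)F.[CH:1]#[CH:5]>>C[N:9]1[N:2](C)[N:8](C(=O)C(F)(F)F)[CH:5]=[CH:1]1`

`C/[N:9]=[N+:2](\C)[N-:8]c1cccc(Cl)c1.[CH:1]#[CH:5]>>C[N:9]1[N:2](C)[N:8](c2cccc(Cl)c2)[CH:5]=[CH:1]1`

Each of the two reactions drawn here, read from left to right, is a 1,3-dipolar cycloaddition of an azimine to an alkyne.

The single change between the two structures is the group on N8. In the trifluoroacetyl member, N8 is bonded to the carbonyl carbon of a trifluoroacetyl group, and that carbon also bears a trifluoromethyl group. In the 3-chlorophenyl member, N8 is bonded to a carbon of a benzene ring that has chlorine at the meta position. Everything else is common to both members. The azimine is a chain of three nitrogen atoms: N9 carries a methyl group and is double-bonded to N2, which carries a second methyl group and the formal positive charge, while N8, single-bonded to N2, carries the formal negative charge. The partner is ethyne, with C1 and C5 joined by a triple bond. Two bonds form, N9-C1 and N8-C5, and no bond is drawn as breaking. N9-N2 drops to a single bond, and C1-C5 becomes a double bond. The varied group therefore stands directly on a reacting atom, one that gains a bond. Each product is an uncharged ring of five atoms, N9, N2, N8, C5 and C1, with its double bond between C1 and C5.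

Every barrier below is an electronic energy in the gas phase; the energies at both levels rest on the geometries optimised at B3LYP-D3(BJ)/def2-SVP; at 1.0 kcal/mol or less a gap counts as too close to call; either member's barrier starts from the separated molecules. At B3LYP-D3(BJ)/def2-SVP, the trifluoroacetyl member has a barrier of 6.5 kcal/mol and the 3-chlorophenyl member one of 8.3 kcal/mol, a gap of 1.8 kcal/mol with the trifluoroacetyl member as the lower. At B3LYP-D3(BJ)/def2-TZVP the barrier is 11.6 kcal/mol for the trifluoroacetyl member and 12.5 kcal/mol for the 3-chlorophenyl member: the two lie 0.9 kcal/mol apart, too close to call. Going from B3LYP-D3(BJ)/def2-SVP to B3LYP-D3(BJ)/def2-TZVP, the barrier of the trifluoroacetyl member moves by +5.1 kcal/mol, that of the 3-chlorophenyl member by +4.2 kcal/mol; the gap between the two, counted as the 3-chlorophenyl member's barrier less the trifluoroacetyl member's, changes from +1.8 kcal/mol to +0.9 kcal/mol, by 0.9 kcal/mol. With 532 pairs of 359 reactions of this class counted, the median size of a barrier's move is 5.1 kcal/mol, that of a gap's move 0.6 kcal/mol; 1.4 kcal/mol or less is the move of eight gaps in ten; where the gap is called at B3LYP-D3(BJ)/def2-SVP, in 355 pairs, the order holds at B3LYP-D3(BJ)/def2-TZVP in 311, turns in none and is too close to call in 44; the count takes in this pair too. With a further pair of the class in view, the gap at B3LYP-D3(BJ)/def2-TZVP is usually found within 1.4 kcal/mol of the gap at B3LYP-D3(BJ)/def2-SVP; against a gap's 0.6 kcal/mol, a barrier's own median move is 5.1 kcal/mol: twice as much or more; none of these numbers says how accurate either level is. The gap of this pair moves by 0.9 kcal/mol, which lies within the 1.4 kcal/mol that covers eight cases of ten; the trifluoroacetyl member has the lower barrier at B3LYP-D3(BJ)/def2-SVP; at B3LYP-D3(BJ)/def2-TZVP the two are too close to call.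

How often such an estimate holds was counted on some computed cases of the class; for further cases it may hold less often.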